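The question is how high the barrier of the step `c12ccccc2nccc1CNC[C@@H]1[C@@H](CN(CC1(C)C)C[CH:3]=[CH2:9])OC.C1C(CCCC1)[C:2]#[N+:8][O-:1]>>[N:8]1=[C:2](C2CCCCC2)[CH2:9][C@H:3]([O:1]1)CN1C[C@@H](OC)[C@H](C(C)(C1)C)CNCc1c2ccccc2ncc1` lies and how long its two forming bonds are at the saddle point.

The forecaster judged that the alkene was unactivated and that electronic acceleration should be modest. It reasoned that the aminomethyl substituent should have little net effect on the alkene orbitals. The cyclohexyl group on C2 was expected to cost little. The forecaster argued that C9 was an open methylene that should favour early and strong carbon-carbon bonding. It reasoned that C3 carried the substituent and that its bond to the oxygen should be the less formed one. The forecaster concluded that the bent dipole should reach the transition state before either bond had substantially formed. It expected an early transition state with the forming carbon-carbon bond shorter than the forming carbon-oxygen bond.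

For the barrier the forecaster reasoned from a simple alkyl nitrile oxide and a terminal alkene. It argued that the substrate here was large and polarizable in the gas phase. The quinoline ring and the piperidine skeleton should make dispersion contacts with the incoming dipole and its cyclohexyl group. The secondary amine could interact with the dipole's oxygen, and these attractions should lower the electronic barrier.

As drawn, the step is a cycloaddition of a nitrile oxide to a terminal alkene.

In the reactants C9 and C3 are joined by a double bond, and C3 bears the methylene group on the ring nitrogen. C2 carries the cyclohexyl ring and is drawn with a triple bond to N8, which bears O1. In the product C9-C2 and C3-O1 are new single bonds, C9-C3 turns into a single bond, and C2-N8 is drawn as a double bond.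

The scale is gas-phase electronic energy, from the separated molecules. The neural network potential OrbMol v2 supplied energies and structures. The potential was built to copy ωB97M-V/def2-TZVPD. Geometries and energies both include a correction from a small network taught on like steps at the potential's target DFT level.

The calculation arrives at a barrier of 12.2 kcal/mol. The blind guess of 9.5 kcal/mol for the barrier lies 2.7 kcal/mol under the calculated value. For the step as a whole there is an energy change of -50.0 kcal/mol between the separated, relaxed molecules of the two sides. A single initial conformer lies behind the barrier.

GFN2-xTB yielded the Wiberg bond orders and the charges. How far have the bonds come? The two new bonds show a C9-C2 bond order of 0.28 in the transition state and a C3-O1 bond order of 0.18. Within the two reacting molecules the same structure has a C9-C3 bond order of 1.68, a C2-N8 bond order of 2.10 and an N8-O1 bond order of 1.35. As for charge, the substrate has given up electron density at the transition state, and the cyclohexyl nitrile oxide has taken up electron density at the transition state.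

For the lengths of the two new bonds, the optimised structures give C9-C2 measuring 1.51 Å in the path's last minimum and C3-O1 measuring 1.44 Å at the product end. Set against these stands C9-C2 measuring 2.14 Å at the saddle. The forecast of 2.25 Å for C9-C2 is 0.11 Å longer than the calculated value. The other new bond shows C3-O1 at 2.34 Å in the transition structure. The forecast of 2.40 Å for C3-O1 is 0.06 Å longer than the calculated value.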